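`C[C:3]#[C:2]C.Fc1c(F)c(F)c([S:7][OH:1])c(F)c1F>>C/[CH:3]=[C:2](\C)[S@:7](c1c(F)c(F)c(F)c(F)c1F)=[O:1]`

`C[C:3]#[C:2]C.Fc1ccccc1[S:7][OH:1]>>C/[CH:3]=[C:2](\C)[S@@:7](c1ccccc1F)=[O:1]`

The two reactions shown share their class: either one, taken from left to right as drawn, is a syn addition of a sulfenic acid to an alkyne over five centres, giving the vinyl sulfoxide.

The pentafluorophenyl member and the 2-fluorophenyl member share one alkyne and one set of reacting atoms. On the left-hand side of each stand two separate molecules: the alkyne, a four-carbon chain with its triple bond between C2 and C3 and a methyl group on each of these atoms, and a sulfenic acid, in which S7 carries an aryl ring and O1, and O1 carries H1. The right-hand side of each is one molecule, a vinyl sulfoxide. Its new bonds are C3-H1 and C2-S7; the bond that is gone is O1-H1. C3-C2 is a triple bond on the left-hand side and a double bond on the right-hand side, with H1 and S7 drawn on the same side of it. The sulfur-oxygen bond is single on the left-hand side and drawn double on the right-hand side. The one group that is changed is the aryl ring on S7. In the pentafluorophenyl member it bears five fluorine atoms, one on every ring carbon that has no sulfur. In the 2-fluorophenyl member it bears a single fluorine atom, on a ring carbon next to the one bonded to S7, and hydrogen on the other four. On both sides of each reaction this ring sits directly on S7, an atom whose bonds change, and its fluorine atoms stand further off.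

A difference of 1.0 kcal/mol or less is too close to call; above that, the lower reaction energy is the more negative or less positive one; what is compared throughout is the electronic reaction energy at B3LYP-D3(BJ)/def2-SVP; a reaction energy is, for both members, the difference between the separate, relaxed molecules of the two sides, left-hand side subtracted from right-hand side; reactants and products keep their gas-phase structures, and the solvent model is applied to these in a single-point calculation.

Taken in the gas phase, the reaction energy is -19.3 kcal/mol in the pentafluorophenyl member's case and -22.3 kcal/mol in the 2-fluorophenyl member's, so that the 2-fluorophenyl member lies 3.0 kcal/mol lower.

The pentafluorophenyl member's reaction energy in a conductor-like polarizable continuum model of toluene amounts to -19.1 kcal/mol, the 2-fluorophenyl member's to -21.5 kcal/mol: the 2-fluorophenyl member is lower in reaction energy by 2.4 kcal/mol.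

The difference, the 2-fluorophenyl member's reaction energy less the pentafluorophenyl member's, is itself a reaction energy: that of a formal exchange, the 2-fluorophenyl member's reaction run forwards and the pentafluorophenyl member's run backwards.

As the medium changes, the pentafluorophenyl member's reaction energy shifts by +0.2 kcal/mol, the 2-fluorophenyl member's by +0.8 kcal/mol; the difference reads -3.0 kcal/mol in the gas phase and -2.4 kcal/mol in the conductor-like model of toluene and so changes by 0.6 kcal/mol.

In this class, where 217 pairs of 172 reactions are counted, signs aside, the median is 0.5 kcal/mol for a reaction energy's shift and 0.3 kcal/mol for a difference's change, and 0.5 kcal/mol bounds the change in eight pairs out of ten; ranking is possible in the gas phase for 144 pairs: in the conductor-like model of toluene the ranking comes out the same in 137, opposite in none, too close to call in 7; this pair was itself counted.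

If a further pair from the class is to be judged, the difference in the gas phase is kept as the estimate in the conductor-like model of toluene, with 0.5 kcal/mol either way covering eight cases out of ten; the ranking is kept in 137 of 144 ranked pairs; for a single reaction energy the median shift is 0.5 kcal/mol, above the difference's 0.3 kcal/mol yet under two times that; agreement between the two settings is counted; the accuracy of the continuum model is a separate matter.

The rule, applied to this pair, misses by 0.6 kcal/mol, outside the 0.5 kcal/mol allowed; the ranking is the same both times: the 2-fluorophenyl member lies lower in the gas phase and in the conductor-like model of toluene.

How often such an estimate holds was counted on some computed cases of the class; for further cases it may hold less often.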